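`C1C[C:3]([CH3:2])=[C:10]([N-:4][N+:8]#[C:1]C2OCCO2)C1`

Let's start at the left-hand structure and just read what is attached to what. C10 sits in a carbon ring and carries N4, which bears the formal negative charge. N4 is bonded to N8, which bears the formal positive charge, and N8 is triply bonded to C1. Next to C10, across the ring double bond, stands C3, and C3 holds the methyl carbon C2 with its hydrogen H2. C1 carries a ring with two oxygens. The carbon ring has five members, and so does the ring with the two oxygens.

On the board we draw the step as `C1C[C:3]([CH3:2])=[C:10]([N-:4][N+:8]#[C:1]C2OCCO2)C1>>C1C[C:3](=[CH2:2])/[C:10](=[N:4]\[N:8]=[CH:1]\C2OCCO2)C1`. Comparing the two sides, H2-C2 breaks and H2-C1 forms. C2-C3 rises to a double bond, C3-C10 drops to a single bond, C10-N4 rises to a double bond and C1-N8 drops to a double bond.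

The step drawn here, read from left to right, is a [1,6] shift of hydrogen from a methyl group, cis to the dipole on the far carbon of the vinyl group, to the nitrile carbon of an N-vinyl nitrile imine, giving an azine. This shift is one of two rival steps of this nitrile imine, and this calculation does not show it to beat the other, ring closure to a 4H-pyrazole.

Now we want a height for this one saddle point. How high does it stand? What happens to that height when the structures stay put and the method alone changes? Where does the path end? We take these in turn.

For the board we agree on a convention: unless the sentence names something else, read every energy as electronic energy at ωB97M-V/def2-TZVP on geometries from B3LYP-D3(BJ)/def2-SVP in the gas phase and every barrier as measured from the reactant at its lowest located minimum. The saddle point of our shift stands at a 28.3 kcal/mol barrier above the reactant at its lowest located minimum, in electronic energy at ωB97M-V/def2-TZVP//B3LYP-D3(BJ)/def2-SVP in the gas phase.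

Next we keep the geometries and swap the method. Keeping the structures of the saddle point and of the minima on both sides as B3LYP-D3(BJ)/def2-SVP gave them, the barrier in electronic energy above the reactant at its lowest located minimum in the gas phase is 27.0 kcal/mol at B3LYP-D3(BJ)/def2-SVP, 28.5 kcal/mol at M06-2X/6-311+G(d,p), 26.0 kcal/mol at PBE0-D3(BJ)/def2-SVP, 28.2 kcal/mol at ωB97X-D/def2-TZVP and 28.3 kcal/mol at ωB97M-V/def2-TZVP. Each of those values can be held against the one from the level that made the geometries. In electronic energy in the gas phase, the change from B3LYP-D3(BJ)/def2-SVP to M06-2X/6-311+G(d,p)//B3LYP-D3(BJ)/def2-SVP raises the barrier, counted from the reactant at its lowest located minimum, by 1.5 kcal/mol. In electronic energy in the gas phase, the change from B3LYP-D3(BJ)/def2-SVP to PBE0-D3(BJ)/def2-SVP//B3LYP-D3(BJ)/def2-SVP moves the barrier, counted from the reactant at its lowest located minimum, by 1.0 kcal/mol: the two values count as about the same. In electronic energy in the gas phase, the change from B3LYP-D3(BJ)/def2-SVP to ωB97X-D/def2-TZVP//B3LYP-D3(BJ)/def2-SVP raises the barrier, counted from the reactant at its lowest located minimum, by 1.2 kcal/mol.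

That leaves the other end of the path, the azine on the right of our drawing. The step has a reaction energy that comes to -29.1 kcal/mol between the minima at the two ends of the path, in electronic energy at ωB97M-V/def2-TZVP//B3LYP-D3(BJ)/def2-SVP in the gas phase. The path shows a reaction energy that comes to -22.6 kcal/mol between the minima at the two ends of the path, in electronic energy at B3LYP-D3(BJ)/def2-SVP in the gas phase.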